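The forecaster could see the structures and the bonds that change, and it could see no number of the calculation. The drawing in front of it was `CC(C)C[CH2:2][CH2:8][S@@+:7](C)[CH2-:9]>>C[S:7][CH3:9].CC(C)C[CH:2]=[CH2:8]`.

What does the drawing say? On the left, C9 carries the formal negative charge and S7 the formal positive charge. S7 is bonded to C9, to C8 and to a methyl group. C8 is joined to C2, and C2 bears H2 and an alkyl chain. On the right stand a sulfide, in which C9 is a methyl group that carries the former H2, and an alkene, in which C2 and C8 are the two doubly bonded carbons. H2-C9 forms, H2-C2 and C8-S7 break, and C2-C8 rises to a double bond.

As drawn, from left to right, this step is an alpha',beta elimination of a free sulfonium ylide over five centres, the ylide carbon taking the beta hydrogen, giving an alkene and a sulfide.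

What should someone with this drawing alone think of the step? The forecaster reasoned that a charged pair going over to two neutral molecules would have a large driving force. A step so strongly downhill should have an early transition state. The forecaster pictured C9 as a strong base and thought that H2 would be modestly acidic. It expected H2-C2 to be only partly stretched at the transition state and H2-C9 to stay long. It expected a step that would run readily, and it guessed a value for the barrier.

Where, then, does H2 stand? Take the bond that breaks at H2. The optimised structures have H2-C2 at 1.10 Å at the reactant end of the path and H2-C2 at 1.23 Å at the transition state. The forecast of 1.32 Å for H2-C2 came out 0.09 Å too long, which counts as a hit.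

What of the bond that forms at H2? Here the calculation has H2-C9 at 1.10 Å at the product end of the path and H2-C9 at 1.69 Å at the transition state. The forecast of 1.42 Å for H2-C9 came out 0.27 Å too short.

And the bond to sulfur? The computed path has C8-S7 at 1.86 Å at the reactant end of the path and C8-S7 at 2.34 Å at the transition state. Around the central carbon pair, the optimised geometry has an angle H2-C2-C8-S7 of 3° at the transition state.

Which motion carries the system across the saddle point? The structure has a single imaginary frequency of 474i cm-1. H2-C9 makes up 71% of the stretching of the three forming and breaking bonds in the imaginary mode, H2-C2 makes up 23% of the stretching of the three forming and breaking bonds in the imaginary mode and C8-S7 makes up 7% of the stretching of the three forming and breaking bonds in the imaginary mode.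

What do the charges on the ylide atoms do? Charges are IAO charges and bond orders are Wiberg bond orders in the IAO basis, at B3LYP-D3(BJ)/def2-SVP. The calculation assigns C9 with a charge of -0.82 e at the reactant end of the path and C9 with a charge of -0.64 e at the transition state. For sulfur it assigns S7 with a charge of 0.74 e at the reactant end of the path and S7 with a charge of 0.47 e at the transition state.

How much energy is at stake, and how high is the climb? Energies are given in free energy (harmonic, 1 atm) at ωB97M-V/def2-TZVP//B3LYP-D3(BJ)/def2-SVP in the gas phase and a barrier is counted from the minimum at the reactant end of the path, unless something else is named. The overall change is a reaction energy of -34.5 kcal/mol between the minima at the two ends of the path, in free energy (harmonic, 1 atm) at ωB97M-V/def2-TZVP//B3LYP-D3(BJ)/def2-SVP in the gas phase. With the saddle point and the minima on both sides kept as optimised at B3LYP-D3(BJ)/def2-SVP, the barrier in free energy (harmonic, 1 atm) above the minimum at the reactant end of the path in the gas phase comes to 9.5 kcal/mol at B3LYP-D3(BJ)/def2-SVP, 9.7 kcal/mol at B3LYP-D3(BJ)/6-31G(d), 14.1 kcal/mol at M06-2X/6-311+G(d,p), 17.4 kcal/mol at ωB97X-D/def2-TZVP and 18.3 kcal/mol at ωB97M-V/def2-TZVP. The blind forecast of 20.0 kcal/mol for the barrier in free energy (harmonic, 1 atm) above the minimum at the reactant end of the path at ωB97M-V/def2-TZVP//B3LYP-D3(BJ)/def2-SVP in the gas phase came out 1.7 kcal/mol too high, which counts as a hit.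

The last question is how far the bonds have come at the top of that climb. The structure there has an H2-C9 bond order of 0.28 at the transition state, an H2-C2 bond order of 0.66 and a C8-S7 bond order of 0.43. Between the two alkene carbons stands a C2-C8 bond order of 1.25. At the transition state, H2-C2 and H2-C9 are about equally far along, and at the transition state, C8-S7 is further along than H2-C2. The three forming and breaking bonds have made 36% of their change in bond order on average at the transition state. The blind forecast that the transition state would be early holds: the saddle point is early.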